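The ring of atoms in which the bonds change has six members at the saddle point of this step: `N#C[c:1]1[cH:4][cH:8]o[cH:6]1.N/C(=[O+]/[B-](Cl)(Cl)Cl)[CH:7]=[CH2:9]>>N#C[C:1]1=[CH:4][C@H:8]2O[C@@H:6]1[CH2:9][C@@H:7]2/C(N)=[O+]\[B-](Cl)(Cl)Cl`. Running round it, they are C1, C4, C8, C7, C9 and C6.

Which partner brings which atoms? The furan `N#C[c:1]1[cH:4][cH:8]o[cH:6]1` brings C1, C4, C8 and C6, and the acrylamide `[CH2:9]=[CH:7]/C(N)=[O+]\[B-](Cl)(Cl)Cl` brings C7 and C9. In the furan, C1 carries the cyano group, C4 and C6 flank it, and C8 and C6 are the two carbons bonded to the ring oxygen. That oxygen stands outside the six reacting atoms. In the acrylamide, C7 carries the amide carbon and C9 is the methylene end. The amide oxygen is bound to a boron atom with three chlorines, and the drawing puts a formal positive charge on that oxygen and a formal negative charge on boron.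

Which ends meet? Two bonds form: C8-C7 and C6-C9. The methylene end bonds to C6, the neighbour of the cyano-bearing C1. The amide-bearing carbon bonds to C8, which has C4 between it and C1.

What becomes of the double bonds? Drawn with localised double bonds, the furan has one between C1 and C6 and one between C4 and C8, and the acrylamide has one between C7 and C9. All three change in the same step: C1-C6, C8-C4 and C7-C9 each drop to a single bond, and C4-C1 rises to a double bond.

What stays as it is? The cyano group, the amide and its link to boron remain as drawn, and no hydrogen moves.

What does the product look like? It is `N#C[C:1]1=[CH:4][C@H:8]2O[C@@H:6]1[CH2:9][C@@H:7]2/C(N)=[O+]\[B-](Cl)(Cl)Cl`. The furan oxygen now bridges C8 and C6, and C8, C6 and C7 are stereocentres. The saddle point on the way to it is exo and boron syn, with the amide carbonyl group s-trans to the C7-C9 double bond.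

No structure was relaxed in a solvent: each number there rests on single points at the gas-phase geometries and is set against the gas phase; energies are electronic, at B3LYP-D3(BJ)/def2-SVP, the barrier counted from the complex of the two partners; 0.5 kcal/mol or less counts as about the same. In the calculation the addition to C8 and C6 has a barrier of 15.1 kcal/mol in the gas phase.

In the conductor-like model acetonitrile lowers the barrier by 0.4 kcal/mol and toluene lowers it by 0.3 kcal/mol: both count as about the same as in the gas phase. In SMD acetonitrile lowers the barrier by 1.1 kcal/mol and toluene lowers it by 0.8 kcal/mol. Between the conductor-like model and SMD the barrier differs most for acetonitrile: by 0.7 kcal/mol, SMD's being the lower.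

Charges are IAO charges. The labelled atoms are the furan carbons C1, C4, C8 and C6 and the alkene carbons C7 and C9: at them C8-C7 and C6-C9 form, C4-C1 rises to a double bond, and C8-C4, C1-C6 and C7-C9 each drop to a single bond. Signs aside, the labelled atoms bear about as much charge at the transition state as at the reactant end of the path. In every 100 steps computed alike whose labelled atoms bear about as much charge, signs aside, at the transition state, acetonitrile in the conductor-like model lowers the barrier in 51, raises it in 16 and leaves it about the same in 33: this step belongs to the 33 with about the same barrier; in SMD acetonitrile lowers this step's barrier.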